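In the reactant `C/[C:2](N[C:1](=O)[O:5]N)=[N:8]/N`, the carbonyl carbon C1 carries the oxygen O5, which in turn bears an amino group, and C1 is joined through a nitrogen-hydrogen unit to C2. C2 holds a methyl group and is doubly bonded to N8, whose other substituent is again an amino group. The product `C[C@:2]1([N:8](N)[O:5]N)N[C:1]1=O` contains a ring of three atoms made of C1, C2 and the bridging nitrogen. To get there, C1-C2 forms, O5-N8 forms and C1-O5 breaks, while C2-N8 drops to a single bond. The aminooxy group thus moves from the carbonyl carbon to the former imine nitrogen in the same step, and the reacting atoms C1, C2, N8 and O5 make up a ring of four atoms at the saddle point.

From the structures alone, the forecaster reasoned that the step would cost the cleavage of a strong ester-type bond and the conjugation of the amidine, with small help expected from the amino group on N8 and the methyl group on C2. It therefore expected a very high barrier. The forecaster argued that the oxygen should leave the carbonyl carbon to free that carbon for bonding to C2, so the breaking bond was expected to be stretched substantially. The new bond from oxygen to nitrogen was expected to be still long, and the forecaster pictured the cleavage as further along than this bond formation.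

The optimised saddle point has lengths of 1.49 Å for C1-C2 and 2.06 Å for O5-N8 and 1.81 Å for C1-O5 at the transition state. For the migrating oxygen's new contact, the forecast of 1.95 Å for O5-N8 was 0.11 Å too short, which counts as a hit. The forecast of 2.05 Å for C1-O5 was 0.24 Å too long. The next question is how far each bond has come, and here the charges are IAO charges and the bond orders are of Wiberg's kind, in the IAO basis, at B3LYP-D3(BJ)/def2-SVP. By that count C1-C2 has covered 94% of the way to its product bond order at the transition state, whereas C1-O5 has covered 58% of the way to its product bond order and O5-N8 has covered 41% of the way to its product bond order. As to the sequence, along the path C1-O5 lags behind C1-C2, and along the path C1-C2 changes before O5-N8. On the relative standing of the two bonds to oxygen, the blind forecast that C1-O5 would be further along than O5-N8 at the transition state has the numbers leaning in its favour: they put C1-O5 ahead, though not by enough on every measure for a firm call. What moves at the top of the path is told by the imaginary mode, in which C1-O5 makes up 79% of the stretching of the three forming and breaking bonds in the imaginary mode. Regarding its place between the two ends, this is a late transition state.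

For the energies, the level is ωB97M-V/def2-TZVP//B3LYP-D3(BJ)/def2-SVP in the gas phase and the energies are given in electronic energy, unless something else is named; a barrier is counted from the minimum at the reactant end of the path. The calculation finds a barrier of 99.5 kcal/mol in electronic energy above the minimum at the reactant end of the path at ωB97M-V/def2-TZVP//B3LYP-D3(BJ)/def2-SVP in the gas phase. With respect to this height, the blind forecast of 62.0 kcal/mol for the barrier in electronic energy above the minimum at the reactant end of the path at ωB97M-V/def2-TZVP//B3LYP-D3(BJ)/def2-SVP in the gas phase was 37.5 kcal/mol too low. The step ends with a 72.6 kcal/mol reaction energy in electronic energy between the minima at the two ends of the path at ωB97M-V/def2-TZVP//B3LYP-D3(BJ)/def2-SVP in the gas phase.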